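Can you walk me through how this ketene takes up formaldehyde, and which new bond forms first?

Start with the drawing: `CC(C)C[C:6]([C:8](C)=[O:1])=[C:2]=[O:5].[CH2:7]=[O:10]>>CC(C)C[C:6]1=[C:8](C)[O:1][CH2:7][O:10][C:2]1=[O:5]`. In the ketene, C6 carries three things: an isobutyl group, the acetyl group made up of C8, its methyl group and O1, and the ketene carbon C2, which is double-bonded to C6 and to O5. The partner is formaldehyde, with C7 double-bonded to O10. Along the chain O1, C8, C6, C2, the two reacting atoms O1 and C2 stand at opposite ends. Two bonds form, O1-C7 and C2-O10. In the drawn product C8-C6 rises to a double bond, while O1-C8, C6-C2 and C7-O10 each drop to a single bond. The drawn product holds a six-membered ring. As drawn, from left to right, this step is a [4+2] cycloaddition of an alpha-oxoketene with a carbonyl compound to a 1,3-dioxin-4-one.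

What would one expect from these structures? The forecaster reasoned that C2 should be strongly electrophilic, with the acetyl group making it more so. It expected the lone pair of O10 to attack C2 at the start of the path. C7 would be drawn toward O1 only later, once charge had built up on the ketene fragment. The forecaster pictured both bonds forming in one motion through a single transition state, with C2-O10 clearly ahead. It argued that the electrophilic ketene and good orbital overlap should ease the barrier. It expected a transition state that would be neither early nor late.

Now the calculation. Barriers are counted from the complex of the two partners; unless something else is named they are given in electronic energy, in the gas phase, at B3LYP-D3(BJ)/def2-SVP. By bond order is meant the Wiberg bond order in the IAO basis, by charge the IAO charge.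

The overall shape of the path comes next. The blind forecast that the path would run in one stage holds: the path has a single stage. Look at O1-C7 and C2-O10: at 25% of the stretch of the path in which the bonds change the electronic energy at B3LYP-D3(BJ)/def2-SVP in the gas phase is 7.6 kcal/mol above the complex of the two partners, with O1-C7 at 2.16 Å (bond order 0.17), C2-O10 at 2.23 Å (0.12).

Where does the transition state lie? The transition state lies at 35% of the stretch of the path in which the bonds change. The blind forecast that the transition state would be central does not hold: judged by how far the bond changes have come at the transition state, 22% on average (under 40% early, over 60% late), the transition state is early; the per cent of the stretch says where it lies on the way, which is another measure.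

Then there is its height. The calculation finds an 11.3 kcal/mol barrier in electronic energy above the complex of the two partners at ωB97M-V/def2-TZVP//B3LYP-D3(BJ)/def2-SVP in the gas phase. Beside it stands an 8.1 kcal/mol barrier in electronic energy above the complex of the two partners at B3LYP-D3(BJ)/def2-SVP in the gas phase. The blind forecast of 10.0 kcal/mol for the barrier in electronic energy above the complex of the two partners at B3LYP-D3(BJ)/def2-SVP in the gas phase came out 1.9 kcal/mol too high, which counts as a hit.

And do O1-C7 and C2-O10 change one after the other or together? The blind forecast that C2-O10 would change before O1-C7 along the path does not hold: along the path O1-C7 and C2-O10 change together. O1-C7 is half changed at 55% of the stretch of the path in which the bonds change, and C2-O10 is half changed at 58% of that stretch.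

Read O1-C7 and C2-O10 once more: at 100% of the stretch of the path in which the bonds change the electronic energy at B3LYP-D3(BJ)/def2-SVP in the gas phase is 22.6 kcal/mol below the complex of the two partners, with O1-C7 at 1.43 Å (bond order 0.91), C2-O10 at 1.40 Å (0.93). The point at 100% of that stretch is not the path's end: its energy stands 7.8 kcal/mol above the minimum at the product end of the path. The calculation gives a reaction energy in electronic energy between the minima at the two ends of the path at B3LYP-D3(BJ)/def2-SVP in the gas phase that comes to -30.4 kcal/mol.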